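Bonds to be made and broken, by atom label, come straight off the drawing: `Br[c:5]1[cH:2][cH:7]o[cH:1]1.CC/[CH:4]=[CH:3]/[N+](=O)[O-]>>CC[C@@H:4]1[C@@H:7]2O[C@@H:1]([C:5](Br)=[CH:2]2)[C@H:3]1[N+](=O)[O-]`. The step drawn here, read from left to right, is a Diels-Alder reaction. New on the product side are C7-C4 and C1-C3, two carbon-carbon bonds; no pair of atoms bonded on the left ends up unbonded on the right. What changes otherwise is bond type. On the left stands a furan, a five-membered ring of one oxygen and four carbons, C1, C5, C2 and C7, with the oxygen bonded to C1 and C7. Drawn with localised double bonds, it has C5-C1 and C7-C2 double; each drops to a single bond, and C2-C5 rises to a double bond. Bromine sits on C5, and C1, C2 and C7 each carry one hydrogen. The other reactant is a nitroalkene: C4-C3 is its trans double bond, with an ethyl group on C4, the nitro group on C3 and one hydrogen on each of these carbons. C4-C3 drops to a single bond. The product is one bicyclic molecule: a six-membered carbon ring runs C1, C5, C2, C7, C4, C3, the oxygen bridges C1 and C7, and C1, C3, C4 and C7 are drawn as stereocentres. A reaction energy is the difference between the separate, relaxed molecules of the two sides; all energies are electronic energies in the gas phase; one set of geometries, optimised at B3LYP-D3(BJ)/def2-SVP, serves both levels. From B3LYP-D3(BJ)/def2-SVP to B3LYP-D3(BJ)/def2-TZVP this step's reaction energy goes from -12.0 kcal/mol to -6.6 kcal/mol, a shift of +5.4 kcal/mol. For this class (4,069 counted steps), the shift has its median at +7.6 kcal/mol; +5.0 kcal/mol to +8.9 kcal/mol holds eight of ten; this step, one of those counted, lies inside that span. For a further step of this class, add 7.6 kcal/mol to the value at B3LYP-D3(BJ)/def2-SVP, and the result estimates its reaction energy at B3LYP-D3(BJ)/def2-TZVP, usually to within 2.6 kcal/mol, that span's farthest reach from its median; what the margin covers is the shift's spread among the counted steps, not the error of either level. Applied to this step, the rule turns -12.0 kcal/mol into -4.4 kcal/mol (plus 7.6 kcal/mol); the calculation at B3LYP-D3(BJ)/def2-TZVP has -6.6 kcal/mol; 2.2 kcal/mol apart, inside the margin.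

How often such an estimate holds was counted on some computed cases of the class; for further cases it may hold less often.

For steps of this kind the more reliable ωB97M-V/def2-TZVP puts the reaction energy about 10 kcal/mol lower than B3LYP-D3(BJ)/def2-TZVP does, which would make it about -17 kcal/mol for this step.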